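`CC(C)(C)[N:8]=[N+:1]=[N-:5].C[C:4](C)=[CH2:2]`

Look first at what sits on the reacting atoms. In the azide, a tert-butyl group sits on N8, N1 is the central nitrogen and the terminal N5 bears no group. In the alkene, two methyl groups sit on C4, while C2 is a bare methylene end. Here is the step as drawn: `CC(C)(C)[N:8]=[N+:1]=[N-:5].C[C:4](C)=[CH2:2]>>CC(C)(C)[N:8]1[N:1]=[N:5][C:4](C)(C)[CH2:2]1`.

The step drawn here, read from left to right, is a 1,3-dipolar cycloaddition of an azide to an alkene.

Which bonds must change? Two bonds form, N8-C2 and N5-C4. C2-C4 drops to a single bond, and N8-N1 drops to a single bond too. The product carries a five-membered ring.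

What would you expect before any calculation? The forecaster reasoned that the two methyl groups on C4 would raise the occupied orbital of the alkene. It judged that the orbital match in this orientation would be less than ideal. An alkyl azide was thought to be a fairly unreactive dipole. The forecaster expected a reaction running downhill, since two pi bonds would give way to two new single bonds.

So how high is the climb? We need a convention first: unless something else is named, an energy here is an electronic energy at ωB97M-V/def2-TZVP on geometries from B3LYP-D3(BJ)/def2-SVP in the gas phase and a barrier is counted from the separated molecules. For this saddle point the calculation gives a barrier of 21.9 kcal/mol above the separated molecules, in electronic energy at ωB97M-V/def2-TZVP//B3LYP-D3(BJ)/def2-SVP in the gas phase. The blind forecast of 23.0 kcal/mol for the barrier in electronic energy above the separated molecules at ωB97M-V/def2-TZVP//B3LYP-D3(BJ)/def2-SVP in the gas phase was 1.1 kcal/mol too high, which counts as a hit.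

What happens once you leave the bare electronic energy? The next kind of energy brings you to a barrier of 23.0 kcal/mol above the separated molecules, in electronic energy with zero-point energy at ωB97M-V/def2-TZVP//B3LYP-D3(BJ)/def2-SVP in the gas phase. Enthalpy then offers a barrier of 22.4 kcal/mol above the separated molecules, in enthalpy at ωB97M-V/def2-TZVP//B3LYP-D3(BJ)/def2-SVP in the gas phase. The harmonic free energy stands at a barrier of 35.3 kcal/mol above the separated molecules, in free energy (harmonic, 1 atm) at ωB97M-V/def2-TZVP//B3LYP-D3(BJ)/def2-SVP in the gas phase. Treat the low modes after Grimme and you have a barrier of 35.9 kcal/mol above the separated molecules, in free energy (low modes after Grimme, 1 atm) at ωB97M-V/def2-TZVP//B3LYP-D3(BJ)/def2-SVP in the gas phase.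

A standard state is the reference concentration of a dissolved species: the fixed amount per volume at which its free energy is counted. On that footing you find a barrier of 33.4 kcal/mol above the separated molecules, in free energy (harmonic, 1 M) at ωB97M-V/def2-TZVP//B3LYP-D3(BJ)/def2-SVP in the gas phase. The low-mode treatment then yields a barrier of 34.0 kcal/mol above the separated molecules, in free energy (low modes after Grimme, 1 M) at ωB97M-V/def2-TZVP//B3LYP-D3(BJ)/def2-SVP in the gas phase.

Now keep the geometries and change the method. On the geometries optimised at B3LYP-D3(BJ)/def2-SVP, the saddle point's and those of the minima on both sides, the barrier in electronic energy above the separated molecules in the gas phase comes to 16.1 kcal/mol at B3LYP-D3(BJ)/def2-SVP, 22.5 kcal/mol at B3LYP/6-31G(d), 19.4 kcal/mol at PBE0-D3(BJ)/def2-TZVP, 19.8 kcal/mol at ωB97X-D/def2-SVP and 21.9 kcal/mol at ωB97M-V/def2-TZVP. Take the methods in turn against the one that made the geometries. Going from B3LYP-D3(BJ)/def2-SVP to B3LYP/6-31G(d)//B3LYP-D3(BJ)/def2-SVP, in electronic energy in the gas phase, raises the barrier, counted from the separated molecules, by 6.4 kcal/mol. Next, going from B3LYP-D3(BJ)/def2-SVP to PBE0-D3(BJ)/def2-TZVP//B3LYP-D3(BJ)/def2-SVP, in electronic energy in the gas phase, raises the barrier, counted from the separated molecules, by 3.3 kcal/mol. Then, going from B3LYP-D3(BJ)/def2-SVP to ωB97X-D/def2-SVP//B3LYP-D3(BJ)/def2-SVP, in electronic energy in the gas phase, raises the barrier, counted from the separated molecules, by 3.7 kcal/mol.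

Last, what does a continuum model do to the climb? Going from the gas phase to a conductor-like polarizable continuum model of acetonitrile at B3LYP-D3(BJ)/def2-SVP, in electronic energy, raises the barrier, counted from the separated molecules, by 1.3 kcal/mol. With the second model, going from the gas phase to the SMD (solvation model based on density) continuum model of acetonitrile at B3LYP-D3(BJ)/def2-SVP, in electronic energy, moves the barrier, counted from the separated molecules, by 0.2 kcal/mol: the two values count as about the same. Two further cases remain. Going from the gas phase to a conductor-like polarizable continuum model of toluene at B3LYP-D3(BJ)/def2-SVP, in electronic energy, moves the barrier, counted from the separated molecules, by 0.8 kcal/mol: the two values count as about the same. Finally, going from the gas phase to the SMD (solvation model based on density) continuum model of toluene at B3LYP-D3(BJ)/def2-SVP, in electronic energy, moves the barrier, counted from the separated molecules, by 0.4 kcal/mol: the two values count as about the same.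

Where does the step lead? The path ends at a -26.3 kcal/mol reaction energy between the minima at the two ends of the path, in electronic energy at ωB97M-V/def2-TZVP//B3LYP-D3(BJ)/def2-SVP in the gas phase. The geometry's own method has a -21.1 kcal/mol reaction energy between the minima at the two ends of the path, in electronic energy at B3LYP-D3(BJ)/def2-SVP in the gas phase. The separate molecules show a -30.5 kcal/mol reaction energy between the separate, relaxed molecules of the two sides, in electronic energy at ωB97M-V/def2-TZVP//B3LYP-D3(BJ)/def2-SVP in the gas phase. The blind forecast of -26.0 kcal/mol for the reaction energy in electronic energy between the separate, relaxed molecules of the two sides at ωB97M-V/def2-TZVP//B3LYP-D3(BJ)/def2-SVP in the gas phase was 4.5 kcal/mol too high.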